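Look at the drawing with me, and read the groups off it before anything else: `[CH2:1]=[NH+:8][CH2-:6].CC(=O)N[C:2](C)=[CH2:4]>>CC(=O)N[C@:2]1(C)[CH2:6][NH:8][CH2:1][CH2:4]1`. Partner A is `[CH2:1]=[NH+:8][CH2-:6]`, which bears C1, C6 and N8, and partner B is `[CH2:4]=[C:2](C)NC(C)=O`, which bears C2 and C4. What sits on the reacting atoms? In partner A, C1 and C6 are plain methylene ends, and N8 between them carries one hydrogen. In partner B, C4 is a plain methylene end as well. C2 is the atom to watch: you find a methyl group on it and the nitrogen of the acetamido group.

As drawn, from left to right, this step is a 1,3-dipolar cycloaddition of an azomethine ylide to an alkene.

Now count what has to change. Two new bonds form, C1-C4 and C6-C2. C1-N8 drops to a single bond, and so does C4-C2. You end with a five-membered ring that contains N8, and C2 becomes a ring carbon holding both the methyl group and the acetamido group. One convention for all that comes: the bond orders are of Wiberg's kind, in the IAO basis and the charges are IAO charges, at B3LYP-D3(BJ)/def2-SVP.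

What could you foresee from the structures alone? Here is what the forecaster reasoned from them. The forecaster reasoned that partner A would react through its high-lying occupied orbital with the empty orbital of partner B. It reasoned that the nitrogen lone pair of partner B would raise that empty orbital and make the pairing less favorable. The forecaster judged that partner A would be reactive enough to keep the barrier within reach. The two new bonds should differ as well. The forecaster reasoned that C2 would be hard to approach because it would carry two groups and become quaternary. It expected C1 to close on the open methylene end C4 more easily. The forecaster concluded that C1-C4 would be clearly shorter and further along at the transition state, and that C6-C2 would stay longer.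

Now to the transition state itself. How long are the new bonds there? The optimised structure has lengths of 2.45 Å for C1-C4 and 2.50 Å for C6-C2 at the transition state. The forecast of 2.20 Å for C1-C4 turned out 0.25 Å too short. As for the second new bond, the forecast of 2.45 Å for C6-C2 turned out 0.05 Å too short, which counts as a hit. Compare the finished ring, with C1-C4 at 1.54 Å at the product end of the path and C6-C2 at 1.57 Å.

What carries you across the saddle point? The transition state has a single imaginary frequency of 308i cm-1. C1-C4 makes up 51% of the stretching of the two forming bonds in the imaginary mode, and C6-C2 makes up 49% of the stretching of the two forming bonds in the imaginary mode.

How far has each new bond come? C1-C4 has made 27% of its change in bond order at the transition state, and C6-C2 has made 24% of its change in bond order. The blind forecast that C1-C4 would be further along than C6-C2 at the transition state does not hold: at the transition state, C1-C4 and C6-C2 are about equally far along. And along the whole path? Along the path C1-C4 and C6-C2 change together, and the path has a single stage. This is an early transition state. What of the two drawn double bonds at this point? The calculation shows C1-N8 with a bond order of 1.37 at the transition state and C4-C2 with a bond order of 1.61.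

How high is the climb, then? Unless something else is named, barriers are counted from the complex of the two partners and given in electronic energy, in the gas phase, at ωB97M-V/def2-TZVP//B3LYP-D3(BJ)/def2-SVP. The calculation arrives at a barrier of 8.7 kcal/mol above the complex of the two partners, in electronic energy at ωB97M-V/def2-TZVP//B3LYP-D3(BJ)/def2-SVP in the gas phase. The blind forecast of 13.0 kcal/mol for the barrier in electronic energy above the complex of the two partners at ωB97M-V/def2-TZVP//B3LYP-D3(BJ)/def2-SVP in the gas phase turned out 4.3 kcal/mol too high. And where does the step end? It closes with a reaction energy that comes to -64.0 kcal/mol between the minima at the two ends of the path, in electronic energy at ωB97M-V/def2-TZVP//B3LYP-D3(BJ)/def2-SVP in the gas phase.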